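Which number should I quote when someone asks for the barrier of this step?

Let us start with the drawing, and take the two molecules one at a time. In `CCC(C)=[C:7]=[O:4]`, C7 carries O4 and is double-bonded to a carbon bearing an ethyl and a methyl group. In `O=[C:3]=[CH:9]C(F)(F)F`, C3 carries an oxygen of its own and is double-bonded to C9, which bears one hydrogen and the trifluoromethyl group. The step drawn here, read from left to right, is a [2+2] cycloaddition of two ketenes to a 4-alkylidene beta-lactone (the diketene type). C9-C7 forms, and C3-O4 forms. C9-C3 drops to a single bond, and C7-O4 drops to a single bond. The drawn product holds a four-membered ring.

Your question has several correct answers, all belonging to one saddle point. How high is the climb to it? What happens to that height when the kind of energy changes, when the level of theory changes, and when a solvent surrounds the molecules?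

Unless something else is named, an energy here is an electronic energy at ωB97M-V/def2-TZVP on geometries from B3LYP-D3(BJ)/def2-SVP in the gas phase, and a barrier is counted from the separated molecules. The bare number to start from is a 27.0 kcal/mol barrier in electronic energy above the separated molecules at ωB97M-V/def2-TZVP//B3LYP-D3(BJ)/def2-SVP in the gas phase.

Now take the kinds of energy in turn. The next entry is a 28.0 kcal/mol barrier in electronic energy with zero-point energy above the separated molecules at ωB97M-V/def2-TZVP//B3LYP-D3(BJ)/def2-SVP in the gas phase. Enthalpy comes after that, with a 27.6 kcal/mol barrier in enthalpy above the separated molecules at ωB97M-V/def2-TZVP//B3LYP-D3(BJ)/def2-SVP in the gas phase. Free energy brings a 40.7 kcal/mol barrier in free energy (harmonic, 1 atm) above the separated molecules at ωB97M-V/def2-TZVP//B3LYP-D3(BJ)/def2-SVP in the gas phase. Treating the low modes separately, the calculation arrives at a 41.6 kcal/mol barrier in free energy (low modes after Grimme, 1 atm) above the separated molecules at ωB97M-V/def2-TZVP//B3LYP-D3(BJ)/def2-SVP in the gas phase.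

One choice remains. A standard state is the reference concentration or pressure assigned to every species when its free energy is stated, and for dissolved molecules that reference is a fixed concentration. The harmonic treatment on this footing has a 38.8 kcal/mol barrier in free energy (harmonic, 1 M) above the separated molecules at ωB97M-V/def2-TZVP//B3LYP-D3(BJ)/def2-SVP in the gas phase. The treatment of low modes on the same footing has a 39.7 kcal/mol barrier in free energy (low modes after Grimme, 1 M) above the separated molecules at ωB97M-V/def2-TZVP//B3LYP-D3(BJ)/def2-SVP in the gas phase. The same passage can also be traced at the level of the geometries, where going from electronic energy to free energy (low modes after Grimme, 1 atm) at B3LYP-D3(BJ)/def2-SVP in the gas phase raises the barrier, counted from the separated molecules, by 14.6 kcal/mol. With the standard state moved, going from electronic energy to free energy (low modes after Grimme, 1 M) at B3LYP-D3(BJ)/def2-SVP in the gas phase raises the barrier, counted from the separated molecules, by 12.7 kcal/mol.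

Now hold the geometries and the kind of energy still, and change only the level of theory. On the geometries optimised at B3LYP-D3(BJ)/def2-SVP, the saddle point's and those of the minima on both sides, the barrier in electronic energy above the separated molecules in the gas phase comes to 24.1 kcal/mol at B3LYP-D3(BJ)/def2-SVP, 28.6 kcal/mol at M06-2X/6-311+G(d,p), 24.2 kcal/mol at PBE0-D3(BJ)/def2-TZVP and 27.0 kcal/mol at ωB97M-V/def2-TZVP. Measured against the level of the geometries themselves, going from B3LYP-D3(BJ)/def2-SVP to M06-2X/6-311+G(d,p)//B3LYP-D3(BJ)/def2-SVP, in electronic energy in the gas phase, raises the barrier, counted from the separated molecules, by 4.5 kcal/mol. Beside that stands the third level, where going from B3LYP-D3(BJ)/def2-SVP to PBE0-D3(BJ)/def2-TZVP//B3LYP-D3(BJ)/def2-SVP, in electronic energy in the gas phase, moves the barrier, counted from the separated molecules, by 0.1 kcal/mol, which counts as about the same.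

Last comes a continuum around the molecules, and the calculation has three such models. In the first, going from the gas phase to the SMD (solvation model based on density) continuum model of acetonitrile at B3LYP-D3(BJ)/def2-SVP, in electronic energy, moves the barrier, counted from the separated molecules, by 1.0 kcal/mol, which counts as about the same. In the second, going from the gas phase to a conductor-like polarizable continuum model of toluene at B3LYP-D3(BJ)/def2-SVP, in electronic energy, moves the barrier, counted from the separated molecules, by 0.6 kcal/mol, which counts as about the same. In the third, going from the gas phase to the SMD (solvation model based on density) continuum model of toluene at B3LYP-D3(BJ)/def2-SVP, in electronic energy, moves the barrier, counted from the separated molecules, by 1.0 kcal/mol, which counts as about the same.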